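`Cl[C:8]#[N+:7][O-:2].O=C1C=C(Cl)C(=O)[CH:4]=[CH:6]1`

Five atoms make up the ring in which the bonds change: O2, N7, C8, C6 and C4. Three of them come from `Cl[C:8]#[N+:7][O-:2]`, a small open-chain molecule with a chlorine atom on C8, a triple bond from C8 to N7, a formal positive charge on N7 and a formal negative charge on O2. The other two come from `O=C1C=C(Cl)C(=O)[CH:4]=[CH:6]1`, a chlorobenzoquinone. Its ring holds six carbon atoms, among them two carbonyl carbons opposite each other, and two carbon-carbon double bonds. One of these double bonds joins C4 and C6, each of which bears one hydrogen atom and is bonded to a carbonyl carbon. The other double bond of the ring joins a hydrogen-bearing carbon to a chlorine-bearing carbon. The chlorine-bearing carbon is bonded to the carbonyl carbon on the C4 side, and the hydrogen-bearing carbon to the carbonyl carbon on the C6 side. In the reaction, the new bond C8-C6 forms at one end of the reacting double bond, and the new bond O2-C4 forms at the other. C6-C4 drops to a single bond, and C8-N7 drops to a double bond. The product, `O=C1C=C(Cl)C(=O)[C@H:4]2[O:2][N:7]=[C:8](Cl)[C@@H:6]12`, has two fused rings, one of five atoms and one of six. C4 now bears O2 and C6 now bears C8, each keeping its hydrogen atom, and both are drawn as stereocentres. O2 stays bonded to N7, and the chlorine atom on C8 stays there, on a carbon doubly bonded to N7. The ring chlorine stays on its carbon, whose double bond to the neighbouring hydrogen-bearing carbon remains in the product. Both carbonyl groups remain as well, one bonded to C4 and the other to C6. As drawn, this reaction is a 1,3-dipolar cycloaddition of a nitrile oxide to an alkene; a card of that class is counted over 54 such reactions that we have computed ourselves, each with a path that joins its two ends; all of them pair a nitrile oxide with a doubly activated cyclic alkene; the card was counted without this reaction, of which the same holds. A barrier counts from the separated molecules; all energies are electronic, at ωB97M-V/def2-TZVP//B3LYP-D3(BJ)/def2-SVP in the gas phase. The card's median barrier, 7.4 kcal/mol, serves as the estimate for this reaction; eight of ten of the card's barriers lie between 5.1 kcal/mol and 12.6 kcal/mol. As an estimate for a member left out, the median of the others has a mean absolute error of 2.3 kcal/mol; for 56% of the members it lies within two kcal/mol. Computed for this reaction itself, the barrier is 6.0 kcal/mol. This barrier lies inside the span in which eight of ten of the card's barriers lie. The estimate is 1.4 kcal/mol too high; this miss is smaller than the card's mean error, 2.3 kcal/mol. At the saddle point, for C8-C6 eight of ten of the card's reactions have 2.11 Å to 2.24 Å; their median, the estimate, is 2.16 Å, and the calculation gives 2.22 Å, 0.06 Å from it; for O2-C4 eight of ten of the card's reactions have 2.20 Å to 2.38 Å; their median, the estimate, is 2.29 Å, and the calculation gives 2.34 Å, 0.05 Å from it. O2-C4 is the longer of the two forming bonds in the card's estimate and in the calculation alike. The saddle point is early, judged by how far the bond changes have come.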